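Which bonds have to be made and broken in `O=c1o[cH:2][cH:4][cH:1][cH:7]1.C[C:3](C)=[CH:8]C#N>>C[C:3]1(C)[C@H:2]2OC(=O)[C@H:7]([CH:1]=[CH:4]2)[C@@H:8]1C#N`, and what does the calculation give for its barrier?

The step drawn here, read from left to right, is a Diels-Alder reaction of a 2-pyrone with an alkene.

Two bonds have to be made: C7-C8 and C2-C3 form. No bond breaks in this step as drawn, and four others change order. C8-C3, the double bond of the alkene, drops to a single bond. In the pyrone, C7-C1 and C4-C2 each drop to a single bond, and C1-C4, drawn as a single bond between them, rises to a double bond.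

Now the two molecules. The pyrone `O=c1[cH:7][cH:1][cH:4][cH:2]o1` is a six-membered ring of five carbons and one oxygen. Going round it from the ring oxygen, we meet C2, C4, C1, C7 and then the carbonyl carbon, which closes back onto the ring oxygen. C2 and C7 are the two ends of the diene unit, and each bears one hydrogen. C2 is bonded to the ring oxygen, and C7 to the carbonyl carbon. The alkene `C[C:3](C)=[CH:8]C#N` has two methyl groups on C3 and, on C8, one hydrogen and a cyano group. The new bonds therefore join the dimethyl carbon C3 to the oxygen-bearing C2, and the cyano-bearing C8 to C7, the neighbour of the carbonyl carbon.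

What is new in `C[C:3]1(C)[C@@H:2]2[CH:4]=[CH:1][C@@H:7](C(=O)O2)[C@@H:8]1C#N` is a six-membered carbocycle through C2, C3, C8, C7, C1 and C4, with C2 and C7 also linked by the ester group of the former pyrone.

Both barriers are electronic energies in the gas phase, counted from the separated molecules, on geometries from B3LYP-D3(BJ)/def2-SVP. +4.3 kcal/mol: by so much this step's barrier moves from B3LYP-D3(BJ)/def2-SVP, 20.0 kcal/mol, to B3LYP-D3(BJ)/def2-TZVP, 24.3 kcal/mol. The 31 steps of its class computed alike show +4.9 kcal/mol in the median for that change, eight of ten between +4.1 kcal/mol and +6.2 kcal/mol: this step lies inside that span. A next step of this class computed alike: its barrier at B3LYP-D3(BJ)/def2-SVP plus the class's median, give or take 1.3 kcal/mol, is what to expect at B3LYP-D3(BJ)/def2-TZVP: it held in eight of ten or more of these steps. Held against this step: the sum, 24.9 kcal/mol, lies 0.6 kcal/mol from the barrier at B3LYP-D3(BJ)/def2-TZVP, 24.3 kcal/mol: inside the allowance.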